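`C[C@@:8]1([CH:6]=O)[CH:9]=[CH:1][CH:7]=[C:4]1c1cccnc1`

The ring carbon C8 of the reactant, `C[C@@:8]1([CH:6]=O)[CH:9]=[CH:1][CH:7]=[C:4]1c1cccnc1`, bears two groups beside its ring neighbours C9 and C4: a methyl group and a formyl group, whose carbon is C6. C8 has four single bonds and is the stereocentre as drawn. Its neighbour C4 carries a pyridine ring and no hydrogen, and it is doubly bonded to C7. The pyridine ring is joined through a carbon separated from the ring nitrogen by one further carbon, and that nitrogen is bonded to no reacting atom. C9, C1 and C7 each carry one hydrogen, and a double bond joins C9 and C1. The product as drawn is `C[C:8]1=[CH:9][CH:1]=[CH:7][C@:4]1(c1cccnc1)[CH:6]=O`. Here C4 bears the pyridine ring and the formyl group and is the stereocentre, while C8 bears the methyl group and is doubly bonded to C9. The step drawn here, read from left to right, is a [1,5]-sigmatropic shift of an acyl group around a cyclopentadiene ring.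

Both molecules contain a five-membered carbon ring and a six-membered pyridine ring, and every atom is drawn without a formal charge. The group that moves is the formyl group: C6 keeps its hydrogen and its double bond to oxygen in both structures. Its two attachment points, C8 and C4, are directly joined in the ring. The bond C6-C4 forms and the bond C6-C8 breaks. In the same step, four ring bonds change order. C8-C9 rises to a double bond, and C7-C1 rises to a double bond. C4-C7 drops to a single bond, and C1-C9 drops to a single bond. The diene of the reactant runs over C9, C1, C7 and C4, with the pyridine ring on its end atom C4. The diene of the product runs over C8, C9, C1 and C7, with the methyl group on its end atom C8. The methyl group stays on C8 and the pyridine ring stays on C4 in both structures, and the hydrogens on C9, C1 and C7 stay on those atoms.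

At B3LYP-D3(BJ)/def2-SVP in the gas phase: electronic energies, counted from the minimum at the reactant end of the path; a bond's progress is the share made of its change in Wiberg bond order between the path's two ends. The step has a barrier of 16.7 kcal/mol and a reaction energy of +4.6 kcal/mol. The saddle point has C6-C4 at 1.90 Å (bond order 0.44) and C6-C8 at 1.92 Å (bond order 0.40). 53%: so far, on the mean, the two forming and breaking bonds have come at the saddle point; over 97 steps of the class, computed alike, the median is 50%, and the middle eight tenths run from 48% to 52%: this step lies at the upper edge of that span, within a point of its end. These steps split at their median reaction energy, -1.7 kcal/mol: the half with the lower reaction energies has its saddle points at a median of 49%, the other half at 50%: within a point of each other: in this class the two halves do not part; this step is of the half with the higher reaction energies. Beside two other classes computed alike, from the most downhill on, each with its median reaction energy and the median of how far the bonds have come at its saddle points: 151 steps of the kind a 1,3-dipolar cycloaddition of a nitrile imine to an alkyne: -107.7 kcal/mol, 15%; 327 steps of the kind a retro-Diels-Alder loss of dinitrogen from a 3,6-dihydropyridazine to a diene: -31.5 kcal/mol, 39%; this step's own class, 97 steps: -1.7 kcal/mol, 50%. In this step's class the bonds have come within 2 points of the class's median in eight of ten or more of the steps: so much to allow for on a next step of the class.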